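Three groups sit on or next to the reacting atoms in this case, an ester group, a methyl group and an aldehyde group, and the drawn reaction places them: `COC(=O)[CH:5]=[N+:7]=[N-:3].C/[CH:8]=[CH:6]/C=O>>COC(=O)[C@@H:5]1[N:7]=[N:3][C@@H:8](C)[C@@H:6]1C=O`. As drawn, from left to right, this step is a 1,3-dipolar cycloaddition of a diazo compound to an alkene.

The diazo compound, methyl diazoacetate, `COC(=O)[CH:5]=[N+:7]=[N-:3]`, brings a chain of three reacting atoms. C5 carries one hydrogen and the ester group, whose carbonyl carbon is bonded directly to C5. C5 is doubly bonded to N7, which bears the formal positive charge, and N7 is doubly bonded to the terminal N3, which bears the formal negative charge. The alkene, crotonaldehyde, `C/[CH:8]=[CH:6]/C=O`, brings two reacting atoms, C6 and C8, joined by a double bond. C6 carries one hydrogen and the aldehyde group; C8 carries one hydrogen and the methyl group. These two groups stand trans across the double bond as drawn.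

The labels fix the connection: C5 meets C6, the carbon with the aldehyde group, and N3 meets C8, the carbon with the methyl group. Two bonds form, C5-C6 and N3-C8. C5-N7 drops to a single bond, and C6-C8 drops to a single bond. N7-N3 is drawn double on both sides of the arrow. The product, `COC(=O)[C@@H:5]1[N:7]=[N:3][C@@H:8](C)[C@@H:6]1C=O`, is new by its ring of five atoms, three carbons and two nitrogens, and it carries zero formal charge on every atom. The ester group now stands on ring carbon C5, the aldehyde group on C6 and the methyl group on C8, and each of these three carbons is drawn as a defined stereocentre.

Geometries from B3LYP-D3(BJ)/def2-SVP; on them electronic energies in the gas phase, barriers from the separated molecules. 20.5 kcal/mol at M06-2X/def2-TZVP, 18.8 kcal/mol at ωB97M-V/def2-TZVP: this step's barrier moves by -1.7 kcal/mol between the two. In its class, 633 steps computed alike, the same change comes to -1.5 kcal/mol in the median and to between -2.0 kcal/mol and -0.9 kcal/mol in eight of ten: this step lies inside that span. The barrier at M06-2X/def2-TZVP with the class's median added came within 0.6 kcal/mol of the barrier at ωB97M-V/def2-TZVP in eight of ten or more of these steps: allow for as much on a next step of the class. Held against this step: the sum, 19.0 kcal/mol, lies 0.2 kcal/mol from the barrier at ωB97M-V/def2-TZVP, 18.8 kcal/mol: inside the allowance.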